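`CC(C)(c1cccc(Cl)c1)[C:1]#[CH:5].Cl[B:4](Cl)[Cl:8]`

Let us start with the drawing and stay with it for a while. The alkyne has two different ends. C1 carries a carbon that bears two methyl groups and a chlorophenyl ring, and C5 carries its hydrogen and nothing else. On the other side stands boron trichloride, with B4 holding three chlorine atoms, Cl8 among them.

Here is the step on the board: `CC(C)(c1cccc(Cl)c1)[C:1]#[CH:5].Cl[B:4](Cl)[Cl:8]>>CC(C)(c1cccc(Cl)c1)/[C:1](=[CH:5]/[Cl:8])[B:4](Cl)Cl`

As drawn, from left to right, this step is a haloboration of an alkyne, boron and the halogen adding to one side over four centres.

Reading across the arrow, we see that C1-B4 forms as a new bond and C5-Cl8 forms as a new bond, while B4-Cl8 breaks. C1-C5 is drawn triple on the left and double on the right. Boron keeps its two other chlorine atoms and now sits on C1.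

So what do we want to know? How high is the saddle point of this step? What happens to that height when we change the kind of energy we count? And what happens when we keep the geometries and change the method, or place the molecules in a continuum?

We fix a convention now: here the level is ωB97M-V/def2-TZVP//B3LYP-D3(BJ)/def2-SVP in the gas phase, energies are told in electronic energy and a barrier is measured from the separated molecules, save where something else is named.

For this saddle point the calculation gives an 18.8 kcal/mol barrier above the separated molecules, in electronic energy at ωB97M-V/def2-TZVP//B3LYP-D3(BJ)/def2-SVP in the gas phase.

Now we walk through the kinds of energy. With the zero-point term included, we write a 19.3 kcal/mol barrier above the separated molecules, in electronic energy with zero-point energy at ωB97M-V/def2-TZVP//B3LYP-D3(BJ)/def2-SVP in the gas phase. The next entry on the board is an 18.9 kcal/mol barrier above the separated molecules, in enthalpy at ωB97M-V/def2-TZVP//B3LYP-D3(BJ)/def2-SVP in the gas phase.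

The free energy of activation is the free energy of the saddle point minus that of the starting molecules, at a stated temperature and standard state.

For our step, the harmonic treatment yields a 32.3 kcal/mol barrier above the separated molecules, in free energy (harmonic, 1 atm) at ωB97M-V/def2-TZVP//B3LYP-D3(BJ)/def2-SVP in the gas phase. Treating the low modes after Grimme, we have a 33.0 kcal/mol barrier above the separated molecules, in free energy (low modes after Grimme, 1 atm) at ωB97M-V/def2-TZVP//B3LYP-D3(BJ)/def2-SVP in the gas phase. Moving the standard state, we arrive at a 30.4 kcal/mol barrier above the separated molecules, in free energy (harmonic, 1 M) at ωB97M-V/def2-TZVP//B3LYP-D3(BJ)/def2-SVP in the gas phase. The same move with the Grimme treatment brings us to a 31.1 kcal/mol barrier above the separated molecules, in free energy (low modes after Grimme, 1 M) at ωB97M-V/def2-TZVP//B3LYP-D3(BJ)/def2-SVP in the gas phase.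

Let us now hold the structures still and change the method. In the calculation, one set of structures, the saddle point and the minima on both sides as optimised at B3LYP-D3(BJ)/def2-SVP, gives a barrier in electronic energy above the separated molecules in the gas phase of 13.9 kcal/mol at B3LYP-D3(BJ)/def2-SVP, 18.8 kcal/mol at ωB97X-D/6-311+G(d,p), 16.8 kcal/mol at ωB97X-D/def2-SVP, 21.4 kcal/mol at ωB97X-D/def2-TZVP and 18.8 kcal/mol at ωB97M-V/def2-TZVP.

We can take these in pairs, one at a time. To begin with, set against B3LYP-D3(BJ)/def2-SVP, ωB97X-D/def2-SVP//B3LYP-D3(BJ)/def2-SVP raises the barrier, counted from the separated molecules, by 2.9 kcal/mol; both barriers are in electronic energy in the gas phase. Next on the board, set against B3LYP-D3(BJ)/def2-SVP, ωB97X-D/6-311+G(d,p)//B3LYP-D3(BJ)/def2-SVP raises the barrier, counted from the separated molecules, by 4.9 kcal/mol; both barriers are in electronic energy in the gas phase. And for the remaining pair, set against B3LYP-D3(BJ)/def2-SVP, ωB97X-D/def2-TZVP//B3LYP-D3(BJ)/def2-SVP raises the barrier, counted from the separated molecules, by 7.5 kcal/mol; both barriers are in electronic energy in the gas phase.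

Two solvents, each in two continuum models, come last. For the first solvent on our board, the barrier, counted from the separated molecules, falls by 4.4 kcal/mol on the way from the gas phase into a conductor-like polarizable continuum model of acetonitrile, at B3LYP-D3(BJ)/def2-SVP, in electronic energy. With the second model, the barrier, counted from the separated molecules, falls by 4.4 kcal/mol on the way from the gas phase into the SMD (solvation model based on density) continuum model of acetonitrile, at B3LYP-D3(BJ)/def2-SVP, in electronic energy. Turning to the other solvent, the barrier, counted from the separated molecules, falls by 2.2 kcal/mol on the way from the gas phase into a conductor-like polarizable continuum model of toluene, at B3LYP-D3(BJ)/def2-SVP, in electronic energy. Its second model completes the list: the barrier, counted from the separated molecules, falls by 1.4 kcal/mol on the way from the gas phase into the SMD (solvation model based on density) continuum model of toluene, at B3LYP-D3(BJ)/def2-SVP, in electronic energy.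

Where does the step lead?

The path ends with a reaction energy that comes to -10.4 kcal/mol between the minima at the two ends of the path, in electronic energy at ωB97M-V/def2-TZVP//B3LYP-D3(BJ)/def2-SVP in the gas phase.

The same path carries a reaction energy that comes to -11.9 kcal/mol between the minima at the two ends of the path, in electronic energy at B3LYP-D3(BJ)/def2-SVP in the gas phase.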